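`COC/[CH:8]=[CH:2]/[CH2:4][O:5][C:6]#[N:1]>>COC[C@H:8]([CH:2]=[CH2:4])[N:1]=[C:6]=[O:5]`

`CC/[CH:8]=[CH:2]/[CH2:4][O:5][C:6]#[N:1]>>CC[C@H:8]([CH:2]=[CH2:4])[N:1]=[C:6]=[O:5]`

The two reactions drawn here belong to one class: read from left to right, each is a [3,3]-sigmatropic rearrangement of an allylic cyanate or thiocyanate to an isocyanate or isothiocyanate.

The one change between the two structures is the group on C8: the methoxymethyl member carries a methoxymethyl group there, the ethyl member an ethyl group. The rest of the two molecules is the same. Each is an allylic cyanate, a chain with a double bond between C8 and C2, then the methylene carbon C4, then O5, which carries the cyano group of C6 and N1. In both reactions the N1-C8 bond forms and the O5-C4 bond breaks. C2-C8 drops to a single bond, C4-C2 rises to a double bond, C6-O5 rises to a double bond, and the triple bond N1-C6 becomes a double bond. C8, the atom with the varied group, is an atom that gains a bond. Each product is an isocyanate: C8 bears N1, the varied group and a vinyl group built from C2 and C4, and N1, C6 and O5 make up the isocyanate unit.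

Gaps of 1.0 kcal/mol or less are left uncalled; the zero of both barriers is the reactant at its lowest located minimum; the barriers are given in electronic energy, all of them at B3LYP-D3(BJ)/def2-SVP; the energies in both media rest on the geometries optimised in the gas phase.

The methoxymethyl member's barrier stands at 14.8 kcal/mol and the ethyl member's at 12.7 kcal/mol in the gas phase; the ethyl member's is the lower by 2.1 kcal/mol.

In a conductor-like polarizable continuum model of toluene, the methoxymethyl member has a barrier of 14.6 kcal/mol and the ethyl member one of 12.2 kcal/mol: the ethyl member has the lower barrier, by 2.4 kcal/mol.

The change from the gas phase to the conductor-like model of toluene moves the methoxymethyl member's barrier by -0.2 kcal/mol and the ethyl member's by -0.5 kcal/mol; the gap between the two, counted as the ethyl member's barrier less the methoxymethyl member's, changes from -2.1 kcal/mol to -2.4 kcal/mol, by 0.3 kcal/mol.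

With 206 pairs of 148 reactions of this class counted, by size, the median move is 0.6 kcal/mol for a barrier and 0.4 kcal/mol for a gap, and eight gaps of ten move by 1.1 kcal/mol or less; 141 of the pairs have a gap that is called in the gas phase: in the conductor-like model of toluene the order is kept in 137 of these, turned round in none and too close to call in 4; the count takes in this pair too.

Where a further pair of the class comes in, take the gap in the gas phase as the estimate of the gap in the conductor-like model of toluene, usually to within 1.1 kcal/mol; a single barrier moves further, though by less than twice as much: 0.6 kcal/mol in the median against 0.4 kcal/mol; the 1.1 kcal/mol comes from the spread of the gaps' moves and says nothing of the error of the continuum model.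

This pair's own move of the gap, 0.3 kcal/mol, lies within the 1.1 kcal/mol that covers eight cases of ten; the order of the two holds, with the ethyl member the lower in the gas phase as in the conductor-like model of toluene.

How often such an estimate holds was counted on some computed cases of the class; for further cases it may hold less often.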